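`C=CC[N+:5](=[CH2:9])[O-:8].O=C/[CH:1]=[CH:7]/C(F)(F)F`

Five atoms make up the ring to watch: C9, N5 and O8 of the one partner, C1 and C7 of the other, as in `C=CC[N+:5](=[CH2:9])[O-:8].O=C/[CH:1]=[CH:7]/C(F)(F)F>>C=CC[N:5]1[CH2:9][C@H:7](C(F)(F)F)[C@@H:1](C=O)[O:8]1`. In the left-hand partner C9 is doubly bonded to N5, and N5 carries O8 with its negative charge. In the right-hand partner C7 is doubly bonded to C1, with the formyl group on C1 and the trifluoromethyl group on C7. Two bonds form: C9-C7 and O8-C1. The C9-N5 bond drops to a single bond, and the C7-C1 bond drops to a single bond. The allyl group on N5 comes through unchanged as drawn. The step drawn here, read from left to right, is a 1,3-dipolar cycloaddition of a nitrone to an alkene. The transition state is exo, with formyl as the reference group.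

Open questions for later me: how high is this step, and which of the several numbers for one saddle point counts as the barrier? How far does the value move with the kind of energy? How far does it move with the starting point of the count?

Start with the plain number. For that, here the level is ωB97M-V/def2-TZVP//B3LYP-D3(BJ)/def2-SVP in the gas phase, energies are told in electronic energy and a barrier is measured from the separated molecules, save where something else is named. The saddle point stands at a barrier of 3.2 kcal/mol at ωB97M-V/def2-TZVP//B3LYP-D3(BJ)/def2-SVP in the gas phase, in electronic energy, above the separated molecules.

Now walk through the kinds of energy, one at a time. Zero-point energy is the vibrational energy a molecule keeps even in its lowest vibrational state. With that term included, the step has a barrier of 5.0 kcal/mol at ωB97M-V/def2-TZVP//B3LYP-D3(BJ)/def2-SVP in the gas phase, in electronic energy with zero-point energy, above the separated molecules. Next on the ladder stands a barrier of 4.3 kcal/mol at ωB97M-V/def2-TZVP//B3LYP-D3(BJ)/def2-SVP in the gas phase, in enthalpy, above the separated molecules. Free energy comes after that, with a barrier of 18.9 kcal/mol at ωB97M-V/def2-TZVP//B3LYP-D3(BJ)/def2-SVP in the gas phase, in free energy (harmonic, 1 atm), above the separated molecules. The low-mode treatment brings a barrier of 19.4 kcal/mol at ωB97M-V/def2-TZVP//B3LYP-D3(BJ)/def2-SVP in the gas phase, in free energy (low modes after Grimme, 1 atm), above the separated molecules. The standard state is the last switch, and the harmonic count there comes to a barrier of 17.0 kcal/mol at ωB97M-V/def2-TZVP//B3LYP-D3(BJ)/def2-SVP in the gas phase, in free energy (harmonic, 1 M), above the separated molecules. With the low-mode treatment kept, the figure is a barrier of 17.5 kcal/mol at ωB97M-V/def2-TZVP//B3LYP-D3(BJ)/def2-SVP in the gas phase, in free energy (low modes after Grimme, 1 M), above the separated molecules.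

Then the zero. Everything so far is counted from the separated molecules. The complex of the two partners offers a second starting point, the minimum at the reactant end of the path. From it the calculation has a barrier of 12.4 kcal/mol at ωB97M-V/def2-TZVP//B3LYP-D3(BJ)/def2-SVP in the gas phase, in electronic energy, above the complex of the two partners. On the free-energy side, the same complex carries a barrier of 14.2 kcal/mol at ωB97M-V/def2-TZVP//B3LYP-D3(BJ)/def2-SVP in the gas phase, in free energy (harmonic, 1 atm), above the complex of the two partners. How far apart do the two zeros lie? Counted from the complex of the two partners the barrier in electronic energy at B3LYP-D3(BJ)/def2-SVP in the gas phase is 13.8 kcal/mol higher than counted from the separated molecules. The depth of the complex is no sharp number here: in a double-zeta basis close partners borrow each other's basis functions, and that lowers both the complex and the transition state by a few kcal/mol against the separated molecules.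

Where does the step lead? The path ends at the ring product `C=CC[N:5]1[CH2:9][C@H:7](C(F)(F)F)[C@@H:1](C=O)[O:8]1`, with N5 and O8 bonded to each other inside the ring. The geometry method gives a reaction energy of -18.6 kcal/mol at B3LYP-D3(BJ)/def2-SVP in the gas phase, in electronic energy, between the minima at the two ends of the path. The final energies give a reaction energy of -26.7 kcal/mol at ωB97M-V/def2-TZVP//B3LYP-D3(BJ)/def2-SVP in the gas phase, in electronic energy, between the minima at the two ends of the path.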